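`C[Se@:3](=[O:9])[C:8]1(c2cccnc2)CC[CH2:1]1>>C[Se:3][OH:9].c1cncc([C:8]2=[CH:1]CC2)c1`

`COC(OC)[C:8]1([Se@@:3](C)=[O:9])CC[CH2:1]1>>COC(OC)[C:8]1=[CH:1]CC1.C[Se:3][OH:9]`

One class holds both reactions shown: taken from left to right as drawn, either one is a selenoxide syn elimination.

Both reactions start from one cyclobutane with a methyl selenoxide on a ring carbon, and both end as two separate molecules. On the left-hand side of each, C8 is the ring carbon holding Se3, Se3 carries a methyl group and is double-bonded to O9, and C1 is the ring carbon next to C8, with H1 among its hydrogens. On the right-hand side stand a cyclobutene and a small selenium compound in which Se3 holds the methyl group and O9, with the former H1 on O9. Reading across, the right-hand side has a new H1-O9 bond, while H1-C1 and C8-Se3 are gone. C1-C8 rises to a double bond, the ring double bond of the cyclobutene. Se3-O9 drops to a single bond.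

The one thing changed is the group on C8. In the 3-pyridyl member it is a pyridine ring, with one carbon between its point of attachment and the ring nitrogen. In the dimethoxymethyl member it is a single carbon carrying two methoxy groups and one hydrogen. On the left, the group sits on C8, an atom whose bonds change, alongside Se3 and next to C1. On the right, it sits on C8 again, directly on the ring double bond of the cyclobutene.

At neither level is a structure relaxed again: reactants and products stand as optimised at B3LYP-D3(BJ)/def2-SVP; which member has the lower, that is the more negative, reaction energy is said only for differences above 1.0 kcal/mol; either member's reaction energy is a difference between the separate, relaxed molecules of the two sides: right-hand side less left-hand side; gas phase and electronic energy are common to the four reaction energies.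

The 3-pyridyl member has a reaction energy of 5.3 kcal/mol at B3LYP-D3(BJ)/def2-SVP, the dimethoxymethyl member one of 6.4 kcal/mol; the two differ by 1.1 kcal/mol, with the 3-pyridyl member the lower.

At ωB97M-V/def2-TZVP the reaction energy of the 3-pyridyl member is 5.0 kcal/mol and that of the dimethoxymethyl member 6.2 kcal/mol; the 3-pyridyl member's reaction energy is the lower of the two, by 1.2 kcal/mol.

Run the dimethoxymethyl member's reaction forwards and the 3-pyridyl member's backwards, on paper: the energy of that exchange is the dimethoxymethyl member's reaction energy less the 3-pyridyl member's.

As the level changes, the 3-pyridyl member's reaction energy shifts by -0.3 kcal/mol, the dimethoxymethyl member's by -0.2 kcal/mol; the difference reads +1.1 kcal/mol at B3LYP-D3(BJ)/def2-SVP and +1.2 kcal/mol at ωB97M-V/def2-TZVP and so changes by 0.1 kcal/mol.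

For 60 pairs from 61 reactions of the class, a pair's difference changes by a median of 0.6 kcal/mol, against 0.5 kcal/mol for a reaction energy alone, both as sizes; in eight pairs out of ten the change is 1.5 kcal/mol or less; a lower member can be named at B3LYP-D3(BJ)/def2-SVP in 45 pairs: at ωB97M-V/def2-TZVP the same member is lower in 36, the other in none, and the call is too close in 9; this pair is part of that count.

Given a further pair from this class, estimate the difference at ωB97M-V/def2-TZVP by the one at B3LYP-D3(BJ)/def2-SVP; eight times out of ten the two lie within 1.5 kcal/mol; in 36 of the 45 ranked pairs the lower member stays the same; single reaction energies are shifted no more than differences in this class: 0.5 kcal/mol against 0.6 kcal/mol in the median; the counts compare one setting with the other and give no verdict on either level.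

Carried over unchanged, this pair's difference would be off by 0.1 kcal/mol, within the 1.5 kcal/mol allowed; the 3-pyridyl member stays the lower member, at B3LYP-D3(BJ)/def2-SVP and at ωB97M-V/def2-TZVP.

How often such an estimate holds was counted on some computed cases of the class; for further cases it may hold less often.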